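A: Start on the left, `CC[C:2]1=[CH:1][CH:6]=[CH:8][C@@H:4]1[SiH:3](C)C`: C4 carries the dimethylsilyl group through Si3, along with one hydrogen, and its ring neighbour C2 carries the ethyl group.

B: And the other neighbour of C4?

A: That is C8, a ring carbon with one hydrogen and no other group, double-bonded to C6.

B: Then the ring has five atoms, with C4 as its one saturated carbon and a second double bond between C2 and C1?

A: Yes, and a single bond joins C1 to C6. Now the right side, `CC[C:2]1=[CH:4][C@@H:8]([SiH:3](C)C)[CH:6]=[CH:1]1`: Si3 stands on C8, the saturated ring carbon here, while the ethyl group stays on C2.

B: Does any hydrogen change its carbon?

A: No. C4 and C8 each carry one hydrogen on both sides, and silicon keeps its own hydrogen and its two methyl groups. The silicon group alone changes its place, travelling from C4 to the neighbouring ring carbon C8.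

B: Which bonds have to change for that?

A: At silicon, Si3-C4 breaks and Si3-C8 forms. The five-membered ring stays closed, and its two double bonds change their places: one now joins C2 to C4, the other C1 to C6.

B: Is there a stereocentre on both sides?

A: There is: the carbon bearing silicon, C4 on the left and C8 on the right.

B: How high is the barrier for this passage of silicon around the ring?

A: Energies are electronic, at B3LYP-D3(BJ)/def2-SVP; the barrier is counted from the minimum at the reactant end of the path; each number in a solvent rests on single points at the gas-phase geometries and is set against the gas phase; 0.5 kcal/mol or less counts as about the same.

B: In the calculation, the passage from C4 to C8 has a barrier of 14.5 kcal/mol in the gas phase.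

A: With the conductor-like model, acetonitrile lowers the barrier by 0.2 kcal/mol; toluene lowers it by 0.1 kcal/mol: both count as about the same as in the gas phase.

B: With SMD, acetonitrile lowers the barrier by 0.3 kcal/mol; toluene lowers it by 0.1 kcal/mol: both count as about the same as in the gas phase.

A: For each solvent the two continuum models, the conductor-like one and SMD, give barriers within 0.5 kcal/mol of each other.

B: By charge is meant the IAO charge.

A: The labelled atoms are the silicon Si3 and the ring carbons C1, C2, C4, C6 and C8, and at them Si3-C8 forms, Si3-C4 breaks, C4-C2 and C6-C1 rise to double bonds, and C8-C6 and C1-C2 drop to single bonds.

B: The labelled atoms bear about as much charge, whatever its sign, at the transition state as at the reactant end of the path.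

A: In every 100 steps computed alike whose labelled atoms bear about as much charge, signs aside, at the transition state, acetonitrile in the conductor-like model lowers the barrier in 48, raises it in 17 and leaves it about the same in 35: this step belongs to the 35 with about the same barrier; in SMD acetonitrile leaves this step's barrier about the same.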